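I start with the drawing and name what sits where. The reactant is `[H]/N=[C:2](\C)[CH2:1]/[N:6]=[CH:3]\C`. C2 is an imine carbon. It carries a methyl group and a doubly bonded nitrogen that bears a hydrogen. C1 is a methylene carbon, joined on one side to C2 and on the other to N6. N6 is the nitrogen of a second imine, doubly bonded to C3, and C3 carries a methyl group and a hydrogen.

Now the product, `[H]/N=[C:2](C)/[N+:6](=[CH:3]/C)[CH2-:1]`. C2 is attached to N6. C1 is still attached to N6, and it is drawn with a negative charge. N6 is drawn with a positive charge. I read off the changes. C2-N6 forms. C1-C2 breaks. C1, C2 and N6 make up the three-membered ring through which the shift passes. C3 stands outside that ring.

What would one say with only these drawings in hand? A forecaster saw a neutral molecule going to a charge-separated one. It reasoned that such a product would lie high above the reactant in the absence of any surrounding medium. The forecaster concluded that the barrier should be high and that the transition state should be late. The forecaster pictured the lone pair on N6 swinging toward C2 as the opening motion. It thought that C1-C2 would stretch and break only once the new bond was substantially made, with the electron pair expected to stay on C1. The forecaster inferred from this that the path would run in two stages through one saddle point, a closing phase and an opening phase. The forecaster mistakenly saw no group that could stabilise the carbanion on C1, overlooking the adjacent iminium that delocalises the charge onto C3, and it expected the barrier to exceed the cost of making the product.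

Now I walk the path. I fix my conventions once: the level is B3LYP-D3(BJ)/def2-SVP in the gas phase and the energies are given in electronic energy, unless something else is named; a barrier is counted from the minimum at the reactant end of the path. On terms, by bond order is meant the Wiberg bond order in the IAO basis, by charge the IAO charge.

I look at the three ring atoms at the start of the stretch. How close is N6 to C2 there, and what does C1-C2 look like? In the calculation, 1% into the stretch of the path in which the bonds change, the electronic energy at B3LYP-D3(BJ)/def2-SVP in the gas phase stands at 21.1 kcal/mol above the minimum at the reactant end of the path; C2-N6 is 2.07 Å long (bond order 0.07), C1-C2 is 1.54 Å long (0.94).

Next I want the top. The path itself has a barrier of 62.9 kcal/mol in electronic energy above the minimum at the reactant end of the path at B3LYP-D3(BJ)/def2-SVP in the gas phase. A second level on the same geometry gives a barrier of 66.9 kcal/mol in electronic energy above the minimum at the reactant end of the path at ωB97M-V/def2-TZVP//B3LYP-D3(BJ)/def2-SVP in the gas phase. On the height, the blind forecast of 50.0 kcal/mol for the barrier in electronic energy above the minimum at the reactant end of the path at B3LYP-D3(BJ)/def2-SVP in the gas phase lies 12.9 kcal/mol under the calculated value.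

Where along the stretch does that top stand? The blind forecast that the transition state would be late holds: judged by how far the bond changes have come, the transition state is late.

I move past the top and look at the same two bonds again. Here 75% into the stretch of the path in which the bonds change, the electronic energy at B3LYP-D3(BJ)/def2-SVP in the gas phase stands at 59.5 kcal/mol above the minimum at the reactant end of the path; C2-N6 is 1.48 Å long (bond order 0.85), C1-C2 is 1.95 Å long (0.31).

Which of the two bonds moves when? As to the sequence, the blind forecast that C2-N6 would change before C1-C2 along the path holds: along the path C2-N6 changes before C1-C2.

One question is left, the number of phases in the bond changes. The forecast that the path would run in two stages does not hold: along the path the bonds change in one stage.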